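`COC(=O)[C:5](C#N)=[N+:1]=[N-:6].CC(=O)[C:7]#[CH:4]`

Five atoms carry all the change in this step: C5, N1 and N6 of the diazo compound `COC(=O)[C:5](C#N)=[N+:1]=[N-:6]`, and C7 and C4 of the alkynyl ketone `CC(=O)[C:7]#[CH:4]`. At the saddle point these reacting atoms form a ring of five. C5 bears a methyl ester group and a cyano group, N6 is the terminal nitrogen, C7 is the alkyne carbon next to the acetyl group, and C4 is the alkyne carbon with the hydrogen.

Reading the drawn structures forward, C5-C4 forms and N6-C7 forms. C5-N1 drops to a single bond. The triple bond C4-C7 is drawn as a double bond in the product `COC(=O)[C@:5]1(C#N)[N:1]=[N:6][C:7](C(C)=O)=[CH:4]1`, where C5 has become a carbon with four different neighbours, still holding its ester and cyano groups.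

As a bench chemist I want one thing from the computation: how high is the hill between the two separate molecules and the ring product? And how far does the answer depend on the level that is named beside it? The saddle point and the minima on both sides were optimised at B3LYP-D3(BJ)/def2-SVP; every other level is a single point on those structures.

A word on conventions comes before any value: energies are given in electronic energy at B3LYP-D3(BJ)/def2-SVP in the gas phase, unless something else is named, and a barrier is counted from the separated molecules. For this cycloaddition the geometry's own level yields a 13.9 kcal/mol barrier in electronic energy above the separated molecules at B3LYP-D3(BJ)/def2-SVP in the gas phase. The product side then comes out with a reaction energy of -41.6 kcal/mol in electronic energy between the separate, relaxed molecules of the two sides at B3LYP-D3(BJ)/def2-SVP in the gas phase.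

What happens with the same functional name and the other basis set? The single points deliver a 16.5 kcal/mol barrier in electronic energy above the separated molecules at B3LYP-D3(BJ)/def2-TZVP//B3LYP-D3(BJ)/def2-SVP in the gas phase. Against the geometry's own level, going from B3LYP-D3(BJ)/def2-SVP to B3LYP-D3(BJ)/def2-TZVP//B3LYP-D3(BJ)/def2-SVP, in electronic energy in the gas phase, raises the barrier, counted from the separated molecules, by 2.6 kcal/mol. For the product side the calculation finds a reaction energy of -35.2 kcal/mol in electronic energy between the separate, relaxed molecules of the two sides at B3LYP-D3(BJ)/def2-TZVP//B3LYP-D3(BJ)/def2-SVP in the gas phase.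

What of the remaining level? Here the result is a 16.9 kcal/mol barrier in electronic energy above the separated molecules at M06-2X/6-31G(d)//B3LYP-D3(BJ)/def2-SVP in the gas phase. As for the shift, going from B3LYP-D3(BJ)/def2-SVP to M06-2X/6-31G(d)//B3LYP-D3(BJ)/def2-SVP, in electronic energy in the gas phase, raises the barrier, counted from the separated molecules, by 3.1 kcal/mol. The ring product is reached with a reaction energy of -46.5 kcal/mol in electronic energy between the separate, relaxed molecules of the two sides at M06-2X/6-31G(d)//B3LYP-D3(BJ)/def2-SVP in the gas phase.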